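`COC(=O)O[C:6]1=[CH:5][CH:8]=[CH:9][C@@H:4]1[SiH:7](C)C`

The bond to make is Si7-C9 and the bond to break is Si7-C4: the silicon leaves C4 and ends up on C9, the next carbon along the ring. In the same step, C4-C6 rises to a double bond, C8-C5 rises to a double bond, C9-C8 drops to a single bond and C5-C6 drops to a single bond. So the two ring double bonds shift position while the silicon moves.

Reactant, with labels: `COC(=O)O[C:6]1=[CH:5][CH:8]=[CH:9][C@@H:4]1[SiH:7](C)C`. Its ring has five members, all carbon. C4 is the one saturated ring carbon, and it carries one hydrogen and the dimethylsilyl group. Si7 itself has one hydrogen and two methyl groups. C4 has two ring neighbours, C6 and C9. C6 carries the methyl carbonate group through its oxygen and is double-bonded to C5. C5 is joined to C8, and C8 is double-bonded to C9, which closes the ring back to C4. C5, C8 and C9 each carry one hydrogen.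

Product, with labels: `COC(=O)O[C:6]1=[CH:4][C@@H:9]([SiH:7](C)C)[CH:8]=[CH:5]1`. It is an isomer of the reactant with the same five-membered ring. Now C9 is the saturated ring carbon, with one hydrogen and the dimethylsilyl group. C4 carries one hydrogen and is double-bonded to C6, and C8 is double-bonded to C5. The methyl carbonate group stays on C6, and nothing inside it changes. The silicon keeps its hydrogen and both methyl groups. In the reactant, the silicon-bearing carbon sits directly next to C6. In the product, C4 stands between C6 and the silicon-bearing carbon.

43 reactions that we have computed ourselves make up a card of this reaction's class: each, as drawn, a [1,5]-sigmatropic shift of a silyl group around a cyclopentadiene ring, each with a path that joins its two ends; all of them are computed here along the path that moves the silyl group from the saturated ring carbon to the neighbouring ring carbon on the side away from the ring's other group, and start from a 5-(dimethylsilyl)cyclopentadiene with a group at position 1, a 5-silylcyclopentadiene with a group at position 1 or a 5-(trimethylsilyl)cyclopentadiene with a group at position 1. The level is ωB97M-V/def2-TZVP//B3LYP-D3(BJ)/def2-SVP in the gas phase, the energies are electronic, and a barrier counts from the minimum at the reactant end of the path. The card's median barrier is 12.8 kcal/mol, and eight of ten of its barriers lie between 12.3 kcal/mol and 14.3 kcal/mol. How far such an estimate carries, the members show: left out in turn and given the median of the others, they are missed by 0.7 kcal/mol on the mean; for 91% of them the estimate lies within two kcal/mol. This reaction's own estimate, made without it, is 12.8 kcal/mol. Calculated, the barrier is 13.5 kcal/mol. This barrier lies inside the span in which eight of ten of the card's barriers lie. At 0.7 kcal/mol too low, the estimate's miss is about as large as the card's mean error of 0.7 kcal/mol. At the saddle point, for Si7-C9 the card's middle eight tenths run from 2.14 Å to 2.20 Å, the card's estimate is 2.15 Å, the calculated length 2.23 Å; for Si7-C4 the card's middle eight tenths run from 2.14 Å to 2.19 Å, the card's estimate is 2.16 Å, the calculated length 2.17 Å. As judged by how far its bonds have changed, the saddle point is central.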